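In `C#C[C@@H:7](C)[O:6][CH:4]=O>>C#C[C:7](C)=[O:6].O=[CH2:4]`, C4-H7 forms, C7-H7 breaks and O6-C4 breaks. A carbon-hydrogen bond forms, a carbon-hydrogen bond breaks, a carbon-oxygen bond breaks and a carbon-oxygen single bond becomes a double bond: this step and the other members of its class, steps that start from one molecule, taken from two public data sets and computed anew, share this pattern of bonds. Membership goes by the changing bonds and by which of them share an atom, not by what else the molecule bears; the largest member has 9 non-hydrogen atoms.

What is the starting molecule? It is a formate ester, a single molecule with one stereocentre as drawn, at C7. That carbon bears H7, a methyl group, an ethynyl group and O6. O6 links C7 to C4, the formyl carbon, which carries a doubly bonded oxygen and a hydrogen of its own.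

Where do the reacting atoms end up? H7 leaves C7 and becomes bonded to C4. O6 parts from C4 and stays on C7, and C7-O6 rises to a double bond. At the saddle point, the reacting atoms C4, O6, C7 and H7 form a ring of four atoms.

What comes out of the step? Two molecules separate. One is a ketone in which C7 now bears a doubly bonded O6 between its methyl and ethynyl groups. The other is formaldehyde, in which C4 now bears the former H7 beside its own hydrogen and its oxygen.

Counted from the minimum at the reactant end of the path: electronic energies, gas phase, geometries from B3LYP-D3(BJ)/def2-SVP throughout. From B3LYP-D3(BJ)/def2-SVP to ωB97M-V/def2-TZVP this step's barrier goes from 72.7 kcal/mol to 75.2 kcal/mol: by +2.5 kcal/mol. Its class, 64 steps computed alike, has a median of +2.5 kcal/mol for that change, with eight of ten from +1.3 kcal/mol to +4.9 kcal/mol: this step lies inside that span. The barrier at ωB97M-V/def2-TZVP of a next step computed alike is estimated by its barrier at B3LYP-D3(BJ)/def2-SVP with the class's median added, give or take 2.4 kcal/mol: eight of ten or more of the counted steps lay inside. If nothing is added, this step's barrier at B3LYP-D3(BJ)/def2-SVP is 2.5 kcal/mol off the one at ωB97M-V/def2-TZVP; once the median is added the distance is 0.0 kcal/mol (the sum: 75.2 kcal/mol): within the allowance. This step belongs to the 64 steps counted.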